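How high is the barrier of this step, and what number does each level of theory give for it?

Start with the two molecules and with what sits on the atoms that react. In the six-membered ring of `C[c:1]1[n:7][n:8][cH:9][n:3][n:10]1`, four ring atoms are nitrogen. The two ring carbons stand opposite each other: C1 carries a methyl group and C9 carries a hydrogen. In `[CH:5]#[C:6]C[Si](C)(C)C` the triple bond runs between C5, which carries a hydrogen, and C6, which carries a methylene group bearing the trimethylsilyl group. The reaction as drawn is `C[c:1]1[n:7][n:8][cH:9][n:3][n:10]1.C[Si](C)(C)C[C:6]#[CH:5]>>C[Si](C)(C)C[C:6]1=[CH:5][C@@H:9]2[N:8]=[N:7][C@@:1]1(C)[N:10]=[N:3]2`.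

As drawn, from left to right, this step is a Diels-Alder reaction of an azine with an alkyne.

Read the two sides against each other. C1-C6 and C9-C5 are the two new bonds, and C1 keeps its methyl group while C9 keeps its hydrogen. In the product, C1 and C9 are joined by three bridges of two atoms each: N7-N8, N10-N3 and C6-C5, each drawn as a double bond.

The saddle point and the minima on both sides were optimised at B3LYP-D3(BJ)/def2-SVP, and each further level is a single point on those structures. So two questions lie open. How high is the saddle point, and how much energy separates the two sides? And what does each further level give for them?

Unless something else is named, an energy here is an electronic energy at B3LYP-D3(BJ)/def2-SVP in the gas phase and a barrier is counted from the separated molecules. The step has a barrier of 13.2 kcal/mol above the separated molecules, in electronic energy at B3LYP-D3(BJ)/def2-SVP in the gas phase. It comes with a -40.1 kcal/mol reaction energy between the separate, relaxed molecules of the two sides, in electronic energy at B3LYP-D3(BJ)/def2-SVP in the gas phase.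

Take first the level with the dispersion term left off. There the step has a barrier of 24.2 kcal/mol above the separated molecules, in electronic energy at B3LYP/def2-SVP//B3LYP-D3(BJ)/def2-SVP in the gas phase. That level also yields a -28.8 kcal/mol reaction energy between the separate, relaxed molecules of the two sides, in electronic energy at B3LYP/def2-SVP//B3LYP-D3(BJ)/def2-SVP in the gas phase. At B3LYP-D3(BJ)/def2-SVP, in electronic energy, the D3(BJ) dispersion term lowers the barrier, counted from the separated molecules, by 11.0 kcal/mol.

Now a level that keeps a dispersion term and the same basis set under another name. Here the step has a barrier of 10.7 kcal/mol above the separated molecules, in electronic energy at PBE0-D3(BJ)/def2-SVP//B3LYP-D3(BJ)/def2-SVP in the gas phase. Alongside it stands a -48.7 kcal/mol reaction energy between the separate, relaxed molecules of the two sides, in electronic energy at PBE0-D3(BJ)/def2-SVP//B3LYP-D3(BJ)/def2-SVP in the gas phase. From B3LYP-D3(BJ)/def2-SVP to PBE0-D3(BJ)/def2-SVP//B3LYP-D3(BJ)/def2-SVP the barrier, counted from the separated molecules, falls by 2.5 kcal/mol; both barriers are in electronic energy in the gas phase.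

One level remains, with its own basis set. The step has a barrier of 15.2 kcal/mol above the separated molecules, in electronic energy at M06-2X/6-31G(d)//B3LYP-D3(BJ)/def2-SVP in the gas phase. Beside that barrier comes a -42.4 kcal/mol reaction energy between the separate, relaxed molecules of the two sides, in electronic energy at M06-2X/6-31G(d)//B3LYP-D3(BJ)/def2-SVP in the gas phase. From B3LYP-D3(BJ)/def2-SVP to M06-2X/6-31G(d)//B3LYP-D3(BJ)/def2-SVP the barrier, counted from the separated molecules, rises by 2.0 kcal/mol; both barriers are in electronic energy in the gas phase.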